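How does the step `CC[N+:8](=[CH2:9])[O-:5].COC(C[C:2]#[CH:6])OC>>CC[N:8]1[CH2:9][C:2](CC(OC)OC)=[CH:6][O:5]1` run, from the two reactants along its path?

On the left, N8 bears a formal positive charge and an ethyl group. It is joined by a double bond to C9, a methylene carbon, and by a single bond to O5, which bears a formal negative charge. In the second reactant, C2 and C6 are joined by a triple bond. C6 carries a hydrogen, and C2 carries a methylene group that is joined to a carbon with two methoxy groups.

The step drawn here, read from left to right, is a 1,3-dipolar cycloaddition of a nitrone to an alkyne.

Two bonds form, C9-C2 and O5-C6. The right side of the reaction holds a ring of five atoms. In that ring, C9-N8 is a single bond and C2-C6 is a double bond, while N8-O5 is single on both sides of the reaction. N8 still carries its ethyl group, C6 its hydrogen and C2 its side chain with the two methoxy groups. The right side bears no formal charges.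

What the drawing leaves open is the place of the transition state on the path, the state of the two forming bonds there, and the height of the barrier. The reasoning now needs energies and bond orders.

Here the level is B3LYP-D3(BJ)/def2-SVP in the gas phase, energies are told in electronic energy and a barrier is measured from the complex of the two partners, save where something else is named. In addition, charges are IAO charges and bond orders are Wiberg bond orders in the IAO basis.

The atoms to look at on the path are C9 and C2 on one side, and O5 and C6 on the other. 26% of the way along the stretch of the path in which the bonds change, the electronic energy at B3LYP-D3(BJ)/def2-SVP in the gas phase lies 14.6 kcal/mol above the complex of the two partners; C9-C2 measures 2.39 Å (bond order 0.18), O5-C6 measures 2.22 Å (0.19).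

Where does the transition state lie? 41% of the stretch of the path in which the bonds change lies before the transition state.

How far along are the two forming bonds at that point? At the transition state the two forming bonds stand, on average, at 33% of their change in bond order; under 40% counts as early and over 60% as late, so it is early; the per cent of the stretch measures something else, the place on the way.

How high does the transition state stand? The calculation gives a 17.1 kcal/mol barrier in electronic energy above the complex of the two partners at B3LYP-D3(BJ)/def2-SVP in the gas phase. Beside it stands a 20.9 kcal/mol barrier in electronic energy above the complex of the two partners at ωB97M-V/def2-TZVP//B3LYP-D3(BJ)/def2-SVP in the gas phase.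

Along the path the bonds change in one stage.

The next place to read is again at C9-C2 and O5-C6. 96% of the way along the stretch of the path in which the bonds change, the electronic energy at B3LYP-D3(BJ)/def2-SVP in the gas phase lies 28.8 kcal/mol below the complex of the two partners; C9-C2 measures 1.58 Å (bond order 0.95), O5-C6 measures 1.48 Å (0.97). The path goes on beyond the point at 96% of that stretch: the energy there is still 12.5 kcal/mol above the minimum at the product end of the path. The computed step has a -41.3 kcal/mol reaction energy in electronic energy between the minima at the two ends of the path at B3LYP-D3(BJ)/def2-SVP in the gas phase.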